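What can be trusted before any energy appears? Only the drawing: `C[N+:5](=[CH2:7])[N-:3]C(=O)C(F)(F)F.CO[CH:8]=[CH2:1]>>CO[C@H:8]1[CH2:7][N:5](C)[N:3](C(=O)C(F)(F)F)[CH2:1]1`. N5 carries a formal positive charge, a methyl group and the methylene end C7. Its neighbour N3 carries a formal negative charge and the trifluoroacetyl group. On the other partner, C8 carries the methoxy group, and C1 is a bare methylene end. Two bonds form, C7-C8 and N3-C1. C7-N5 drops to a single bond, and C8-C1 drops to a single bond. The drawn product has a five-membered ring containing N3 and N5. The step drawn here, read from left to right, is a 1,3-dipolar cycloaddition of an azomethine imine to an alkene.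

Where was the saddle point located, and on what geometries does each number stand? The saddle point and the minima on both sides were optimised at B3LYP-D3(BJ)/def2-SVP, and every other level named here is a single point on those geometries. With methoxy as the reference group, the transition state has the endo shape. Two things remain open. How high is the barrier at each level, and what reaction energy goes with it? How large is each shift against the geometry's own level?

A baseline has to be fixed before any shift means anything. The setting, unless another is named: electronic energy, B3LYP-D3(BJ)/def2-SVP, the gas phase, with a barrier measured from the separated molecules. For this step the calculation gives a barrier of 11.2 kcal/mol above the separated molecules, in electronic energy at B3LYP-D3(BJ)/def2-SVP in the gas phase. The balance between the two sides comes to a -41.8 kcal/mol reaction energy between the separate, relaxed molecules of the two sides, in electronic energy at B3LYP-D3(BJ)/def2-SVP in the gas phase.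

Does the number survive a change of basis set alone? The next level keeps the functional of the geometry's own level. The step now has a barrier of 10.6 kcal/mol above the separated molecules, in electronic energy at B3LYP-D3(BJ)/6-31G(d)//B3LYP-D3(BJ)/def2-SVP in the gas phase. Its balance stands at a -42.3 kcal/mol reaction energy between the separate, relaxed molecules of the two sides, in electronic energy at B3LYP-D3(BJ)/6-31G(d)//B3LYP-D3(BJ)/def2-SVP in the gas phase. How large is the shift? From B3LYP-D3(BJ)/def2-SVP to B3LYP-D3(BJ)/6-31G(d)//B3LYP-D3(BJ)/def2-SVP the barrier, counted from the separated molecules, moves by 0.6 kcal/mol: the two values count as about the same; both barriers are in electronic energy in the gas phase.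

What happens when functional and basis set both change? The answer here is a barrier of 14.3 kcal/mol above the separated molecules, in electronic energy at PBE0-D3(BJ)/def2-TZVP//B3LYP-D3(BJ)/def2-SVP in the gas phase. Beside it stands a -42.9 kcal/mol reaction energy between the separate, relaxed molecules of the two sides, in electronic energy at PBE0-D3(BJ)/def2-TZVP//B3LYP-D3(BJ)/def2-SVP in the gas phase. The shift needs checking as well: from B3LYP-D3(BJ)/def2-SVP to PBE0-D3(BJ)/def2-TZVP//B3LYP-D3(BJ)/def2-SVP the barrier, counted from the separated molecules, rises by 3.1 kcal/mol; both barriers are in electronic energy in the gas phase.

Two levels remain, and they share one functional while differing in basis set. Take the one with the basis set of the geometry's own level. It brings a barrier of 14.2 kcal/mol above the separated molecules, in electronic energy at ωB97X-D/def2-SVP//B3LYP-D3(BJ)/def2-SVP in the gas phase. The balance is a -49.5 kcal/mol reaction energy between the separate, relaxed molecules of the two sides, in electronic energy at ωB97X-D/def2-SVP//B3LYP-D3(BJ)/def2-SVP in the gas phase. Against the baseline, from B3LYP-D3(BJ)/def2-SVP to ωB97X-D/def2-SVP//B3LYP-D3(BJ)/def2-SVP the barrier, counted from the separated molecules, rises by 3.0 kcal/mol; both barriers are in electronic energy in the gas phase.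

One level is left to examine. There the step has a barrier of 16.4 kcal/mol above the separated molecules, in electronic energy at ωB97X-D/6-311+G(d,p)//B3LYP-D3(BJ)/def2-SVP in the gas phase. For the two sides it has a -43.5 kcal/mol reaction energy between the separate, relaxed molecules of the two sides, in electronic energy at ωB97X-D/6-311+G(d,p)//B3LYP-D3(BJ)/def2-SVP in the gas phase. The last check is the shift: from B3LYP-D3(BJ)/def2-SVP to ωB97X-D/6-311+G(d,p)//B3LYP-D3(BJ)/def2-SVP the barrier, counted from the separated molecules, rises by 5.2 kcal/mol; both barriers are in electronic energy in the gas phase.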